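Reading `C1CC[CH:9]=[N+:6]([O-:7])C1.c1cc([C:1]#[CH:3])ccn1>>c1cc([C:1]2=[CH:3][C@H:9]3CCCC[N:6]3[O:7]2)ccn1` from the left, C9 carries one hydrogen and a ring methylene group and is double-bonded to N6. N6 bears the formal positive charge and O7, bonded to it, the formal negative charge. N6 and C9 both lie in a six-membered ring. In the second molecule, C3 is the terminal alkyne carbon and keeps its hydrogen, while C1 carries a pyridine ring, joined at the carbon opposite the ring nitrogen. Two bonds form, C9-C3 and O7-C1, and they close a five-membered ring of C1, C3, C9, N6 and O7, which shares C9 and N6 with the old six-membered ring. C9-N6 drops to a single bond, and the triple bond of the alkyne is drawn as a double bond in the product. As drawn, from left to right, this step is a 1,3-dipolar cycloaddition of a nitrone to an alkyne.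

The forecaster reasoned that the pyridine ring would draw electrons from the alkyne and that the nitrone would act as the electron-rich partner. The barrier should then lie somewhat below that of an unactivated alkyne. Bare electronic energies were also expected to run on the large side. Trading one alkyne pi bond and the pi system of the nitrone for two new sigma bonds should make the step strongly downhill. The forecaster thought that the double bond left next to the pyridine ring would add to that drive.

Energies are given in electronic energy at ωB97M-V/def2-TZVP//B3LYP-D3(BJ)/def2-SVP in the gas phase and a barrier is counted from the separated molecules, unless something else is named. The climb to the saddle point comes out as a barrier of 8.5 kcal/mol at ωB97M-V/def2-TZVP//B3LYP-D3(BJ)/def2-SVP in the gas phase, in electronic energy, above the separated molecules. The blind forecast of 14.0 kcal/mol for the barrier in electronic energy above the separated molecules at ωB97M-V/def2-TZVP//B3LYP-D3(BJ)/def2-SVP in the gas phase proved 5.5 kcal/mol too high.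

This is one of several numbers for the same saddle point. The first correction gives a barrier of 9.4 kcal/mol at ωB97M-V/def2-TZVP//B3LYP-D3(BJ)/def2-SVP in the gas phase, in electronic energy with zero-point energy, above the separated molecules, and the next one gives a barrier of 9.1 kcal/mol at ωB97M-V/def2-TZVP//B3LYP-D3(BJ)/def2-SVP in the gas phase, in enthalpy, above the separated molecules. Passing on to the harmonic treatment of the vibrations, the calculation arrives at a barrier of 21.3 kcal/mol at ωB97M-V/def2-TZVP//B3LYP-D3(BJ)/def2-SVP in the gas phase, in free energy (harmonic, 1 atm), above the separated molecules. A different handling of the low modes yields a barrier of 22.5 kcal/mol at ωB97M-V/def2-TZVP//B3LYP-D3(BJ)/def2-SVP in the gas phase, in free energy (low modes after Grimme, 1 atm), above the separated molecules. The standard state of a free energy of dissolved species is the reference concentration, stated in moles per litre, at which each species is counted. Referred to that concentration, the harmonic treatment gives a barrier of 19.4 kcal/mol at ωB97M-V/def2-TZVP//B3LYP-D3(BJ)/def2-SVP in the gas phase, in free energy (harmonic, 1 M), above the separated molecules, and the low-mode treatment gives a barrier of 20.6 kcal/mol at ωB97M-V/def2-TZVP//B3LYP-D3(BJ)/def2-SVP in the gas phase, in free energy (low modes after Grimme, 1 M), above the separated molecules.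

The structures can stay fixed while the method changes. On the geometries optimised at B3LYP-D3(BJ)/def2-SVP, the saddle point's and those of the minima on both sides, the barrier in electronic energy above the separated molecules in the gas phase comes to 3.3 kcal/mol at B3LYP-D3(BJ)/def2-SVP, 10.4 kcal/mol at B3LYP/6-31G(d), 8.2 kcal/mol at B3LYP-D3(BJ)/def2-TZVP and 8.5 kcal/mol at ωB97M-V/def2-TZVP. Set against the geometry's own level, going from B3LYP-D3(BJ)/def2-SVP to B3LYP/6-31G(d)//B3LYP-D3(BJ)/def2-SVP, in electronic energy in the gas phase, raises the barrier, counted from the separated molecules, by 7.1 kcal/mol. Going from B3LYP-D3(BJ)/def2-SVP to B3LYP-D3(BJ)/def2-TZVP//B3LYP-D3(BJ)/def2-SVP, in electronic energy in the gas phase, raises the barrier, counted from the separated molecules, by 4.9 kcal/mol.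

What remains is where the step leads. The step has a -51.7 kcal/mol reaction energy at ωB97M-V/def2-TZVP//B3LYP-D3(BJ)/def2-SVP in the gas phase, in electronic energy, between the separate, relaxed molecules of the two sides. The blind forecast of -42.0 kcal/mol for the reaction energy in electronic energy between the separate, relaxed molecules of the two sides at ωB97M-V/def2-TZVP//B3LYP-D3(BJ)/def2-SVP in the gas phase proved 9.7 kcal/mol too high. The path shows a -45.3 kcal/mol reaction energy at ωB97M-V/def2-TZVP//B3LYP-D3(BJ)/def2-SVP in the gas phase, in electronic energy, between the minima at the two ends of the path. The geometry's own level gives a -41.7 kcal/mol reaction energy at B3LYP-D3(BJ)/def2-SVP in the gas phase, in electronic energy, between the minima at the two ends of the path.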